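Student: Here is the step: `COC(=O)[c:4]1c(=O)o[cH:2][cH:8][cH:7]1.CC(=O)N[CH:1]=[CH2:6]>>COC(=O)[C@@:4]12C(=O)O[C@@H:2]([CH:8]=[CH:7]1)[CH2:6][C@H:1]2NC(C)=O`. What can I read off the structures, atom by atom?

Tutor: Begin at the reacting atoms. The ring molecule is `COC(=O)[c:4]1c(=O)o[cH:2][cH:8][cH:7]1`. C4 carries a methyl ester group and is bonded to the lactone carbonyl carbon of the ring; its other ring neighbour is C7, which bears one hydrogen. C2 carries one hydrogen and is bonded to the ring oxygen; its other ring neighbour is C8. The open-chain molecule is `CC(=O)N[CH:1]=[CH2:6]`. C1 carries one hydrogen and the nitrogen of an acetamide group, and C6 is the methylene end of the double bond. As drawn, from left to right, this step is a Diels-Alder reaction of a 2-pyrone with an alkene.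

The ring of the pyrone has six members, five carbons and one oxygen. The product side holds one molecule, `COC(=O)[C@@:4]12C(=O)O[C@@H:2]([CH:8]=[CH:7]1)[CH2:6][C@H:1]2NC(C)=O`. Two bonds are new: C4-C1 forms and C2-C6 forms. C4-C7 drops to a single bond, C8-C2 drops to a single bond, and C1-C6 drops to a single bond, while C7-C8 rises to a double bond. In the product, C4 has four carbon neighbours: the ester carbonyl carbon, the lactone carbonyl carbon, C7 and C1. C2 is bonded to the ring oxygen, C8, C6 and one hydrogen. C1 bears the acetamide nitrogen, and C6 is a methylene group between C1 and C2. Three bridges of two atoms each join C4 and C2: the lactone carbonyl carbon with the oxygen, C7 with C8, and C1 with C6. The drawing fixes the configuration at C4, C2 and C1.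

A reaction energy is the difference between the separate, relaxed molecules of the two sides; the geometries come from B3LYP-D3(BJ)/def2-SVP and stay the same at both levels; all energies are electronic energies in the gas phase. This step's reaction energy reads -24.0 kcal/mol at B3LYP-D3(BJ)/def2-SVP and -16.2 kcal/mol at B3LYP-D3(BJ)/def2-TZVP; the shift is +7.8 kcal/mol. Among the 317 steps counted for this class, the median shift is +7.0 kcal/mol and eight of ten fall between +6.2 kcal/mol and +8.4 kcal/mol; this step, one of those counted, lies inside that span. For a further step in this class, the reaction energy at B3LYP-D3(BJ)/def2-TZVP is estimated as the one at B3LYP-D3(BJ)/def2-SVP plus 7.0 kcal/mol, give or take 1.4 kcal/mol (how far that span reaches from its median); such a margin covers the move from one level to the other and says nothing of the error left at the second. Applied to this step, the rule turns -24.0 kcal/mol into -17.0 kcal/mol (plus 7.0 kcal/mol); at B3LYP-D3(BJ)/def2-TZVP the calculation gives -16.2 kcal/mol, 0.8 kcal/mol away, inside the margin. B3LYP-D3(BJ)/def2-TZVP puts this step's reaction energy too high: on the same geometries ωB97M-V/def2-TZVP gives -29.5 kcal/mol.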